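Bonds to make and break in `CC(C)(C)O[C@H:8]1[C:9](C)=[C:7](C)[C:1]1=O>>CC(C)(C)O/[CH:8]=[C:9](/C)[C:7](C)=[C:1]=O`: C1-C8 breaks, and that is the one bond the drawing loses outright. No bond forms between atoms that were apart. C1-C7 rises to a double bond, C9-C8 rises to a double bond, and C7-C9 drops to a single bond. The reactant has a four-membered ring made of a ketone carbon, two alkene carbons with a methyl group each, and a carbon with the tert-butoxy group; the product has no ring.

As drawn, from left to right, this step is an electrocyclic ring opening of a cyclobutenone to a vinylketene.

What I want pinned down for later: how high is the saddle point of this step, which of the several numbers for one saddle point do I call the barrier, and from where do I count it?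

The level here is ωB97M-V/def2-TZVP//B3LYP-D3(BJ)/def2-SVP in the gas phase and the kind of energy electronic energy, save where another is named; a barrier is measured from the reactant at its lowest located minimum. Start with the bare number: the calculation gives a barrier in electronic energy above the reactant at its lowest located minimum at ωB97M-V/def2-TZVP//B3LYP-D3(BJ)/def2-SVP in the gas phase that comes to 39.8 kcal/mol. With zero-point energy in the count, the saddle point stands at a barrier in electronic energy with zero-point energy above the reactant at its lowest located minimum at ωB97M-V/def2-TZVP//B3LYP-D3(BJ)/def2-SVP in the gas phase that comes to 38.0 kcal/mol. For enthalpy, the computed figure is a barrier in enthalpy above the reactant at its lowest located minimum at ωB97M-V/def2-TZVP//B3LYP-D3(BJ)/def2-SVP in the gas phase that comes to 38.0 kcal/mol. Free energy in its harmonic form brings a barrier in free energy (harmonic, 1 atm) above the reactant at its lowest located minimum at ωB97M-V/def2-TZVP//B3LYP-D3(BJ)/def2-SVP in the gas phase that comes to 38.1 kcal/mol. Treating the low modes after Grimme, I note a barrier in free energy (low modes after Grimme, 1 atm) above the reactant at its lowest located minimum at ωB97M-V/def2-TZVP//B3LYP-D3(BJ)/def2-SVP in the gas phase that comes to 38.0 kcal/mol.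

The standard state of a free energy names the pressure or concentration at which each species is taken to stand, and for dissolved species that is a fixed concentration. For the harmonic free energy at that other standard state, the entry is a barrier in free energy (harmonic, 1 M) above the reactant at its lowest located minimum at ωB97M-V/def2-TZVP//B3LYP-D3(BJ)/def2-SVP in the gas phase that comes to 38.1 kcal/mol. With Grimme's low modes there, the entry is a barrier in free energy (low modes after Grimme, 1 M) above the reactant at its lowest located minimum at ωB97M-V/def2-TZVP//B3LYP-D3(BJ)/def2-SVP in the gas phase that comes to 38.0 kcal/mol. For the geometry level alone, going from electronic energy to free energy (harmonic, 1 M) at B3LYP-D3(BJ)/def2-SVP in the gas phase lowers the barrier, counted from the reactant at its lowest located minimum, by 1.7 kcal/mol.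

From where is all this counted? One molecule goes in, so there are no two partners and no complex to count from. The minimum at the reactant end of the path is a starting point of its own, and from there the calculation has a barrier in electronic energy above the minimum at the reactant end of the path at ωB97M-V/def2-TZVP//B3LYP-D3(BJ)/def2-SVP in the gas phase that comes to 39.8 kcal/mol.

Where does the step lead? The step shows a reaction energy in electronic energy between the minima at the two ends of the path at B3LYP-D3(BJ)/def2-SVP in the gas phase that comes to -0.3 kcal/mol. It also has a reaction energy in electronic energy between the minima at the two ends of the path at ωB97M-V/def2-TZVP//B3LYP-D3(BJ)/def2-SVP in the gas phase that comes to 3.3 kcal/mol.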